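Start with what sits around the reacting atoms. The first partner is `[O:4]=[CH:1]O`: its carbon C1 carries a hydroxyl group, one hydrogen and the doubly bonded oxygen O4. The second partner is `N[CH:8]=[C:2]1C[CH2:3]1`: C8 carries an amino group and is doubly bonded to C2, which is a member of a three-membered ring. C3 is the neighbouring ring carbon, and H3 is one of its hydrogens. The product is `NC(C1=CC1)C(O)O`.

Reading one drawing against the other gives the list of changes. C1-C8 forms, and this joins the two molecules. O4-H3 forms while C3-H3 breaks, so the hydrogen moves from the ring carbon to the oxygen. C8-C2 drops to a single bond. C2-C3 rises to a double bond, which now lies inside the small ring. C1-O4 drops to a single bond, so C1 ends up with two hydroxyl groups. The six reacting atoms form a ring at the transition state.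

What would one expect from these drawings alone? The forecaster reasoned that the amino group pushes electron density onto C8, so that the carbon-carbon bond to C1 should be the leading event; the premise is mistaken, since in an enamine that density goes to the far carbon, here C2. The forecaster thought that the hydrogen transfer should be the costly part, since a double bond has to be built inside a three-membered ring. The forecaster argued that this cost should make the step climb in energy overall, and that the transition state should therefore lie late. It reasoned that a charge-separated species should not be stable enough without a surrounding medium to give a resting place, so the path was expected to run in one stage. The forecaster judged that the barrier should be high, with the amino group expected to offset the cost only in part.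

Now for the path itself, and two conventions are needed for it. On the energies, the level is B3LYP-D3(BJ)/def2-SVP in the gas phase and the energies are given in electronic energy, unless something else is named; a barrier is counted from the complex of the two partners. On the bonds, the bond orders are of Wiberg's kind, in the IAO basis.

The place to look near the reactant end is the gap from C1 to C8 and the position of H3 between its two partners: at 23% of the stretch of the path in which the bonds change the electronic energy at B3LYP-D3(BJ)/def2-SVP in the gas phase is 31.5 kcal/mol above the complex of the two partners, with C1-C8 at 2.17 Å (bond order 0.17), O4-H3 at 1.61 Å (0.11), C3-H3 at 1.11 Å (0.80).

How high is the top? The calculation gives a 52.9 kcal/mol barrier in electronic energy above the complex of the two partners at B3LYP-D3(BJ)/def2-SVP in the gas phase. With the second method on the same geometry it gives a 56.5 kcal/mol barrier in electronic energy above the complex of the two partners at ωB97M-V/def2-TZVP//B3LYP-D3(BJ)/def2-SVP in the gas phase. On the height: the blind forecast of 40.0 kcal/mol for the barrier in electronic energy above the complex of the two partners at B3LYP-D3(BJ)/def2-SVP in the gas phase came out 12.9 kcal/mol too low.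

Where does the top lie along the way? The calculation says that the transition state lies at 46% of the stretch of the path in which the bonds change. On its position: the blind forecast that the transition state would be late holds: judged by how far the bond changes have come, the transition state is late.

Do the bonds change one by one? On the sequence: the forecast that C1-C8 would change before O4-H3 along the path has the printed numbers leaning in its favour: near the reactant end they put C1-C8 slightly ahead, though not by enough on every measure for a firm call. On the shape of the path: the forecast that the path would run in one stage holds: along the path the bonds change in one stage.

What remains is the product end, where the same three distances are worth a look again, along with the energy that is left: at 99% of the stretch of the path in which the bonds change the electronic energy at B3LYP-D3(BJ)/def2-SVP in the gas phase is 37.0 kcal/mol above the complex of the two partners, with C1-C8 at 1.63 Å (bond order 0.87), O4-H3 at 0.97 Å (0.80), C3-H3 at 1.94 Å (0.05).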